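`NC(N)=[C:5](N)[C:7]#[N:8]`

Look at the ring in which the bonds change: three atoms, C5, C7 and N8, and at the saddle point these reacting atoms form a ring of three. Where do they sit in the starting material? Read `NC(N)=[C:5](N)[C:7]#[N:8]` from the right. C7 and N8 are the cyano group, and C7 hangs on C5. C5 also carries an amino group and is double-bonded to a carbon that bears two amino groups.

What has to happen? The whole step is `NC(N)=[C:5](N)[C:7]#[N:8]>>NC(=[NH2+])[C@:5]1(N)[N:8]=[C-:7]1`. The nitrogen end of the cyano group bends round to the carbon that holds the group, and C5-N8 forms. In the same step C7-N8 drops to a double bond. In the product `NC(=[NH2+])[C@:5]1(N)[N:8]=[C-:7]1` you see formal charges that the reactant lacks: a negative one on C7, a positive one on a nitrogen of the group next to C5. C5 now has four single bonds, the former double bond to its neighbour is drawn single, and the bond from that neighbour to the positive nitrogen rises to a double bond.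

So much can be read off the drawings. How high is the climb to that three-membered saddle point? And how much does the number move when you keep the structures and change the level? You need a convention before any energy is named: barriers are counted from the minimum at the reactant end of the path; unless something else is named they are given in electronic energy, in the gas phase, at B3LYP-D3(BJ)/def2-SVP.

Start with the level at which the geometries were found. There the calculation gives a barrier of 57.1 kcal/mol in electronic energy above the minimum at the reactant end of the path at B3LYP-D3(BJ)/def2-SVP in the gas phase. And the far end of the path? The same calculation gives a reaction energy of 47.5 kcal/mol in electronic energy between the minima at the two ends of the path at B3LYP-D3(BJ)/def2-SVP in the gas phase.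

Now go on to the next level by name, as a single point on those optimised structures. The calculation gives a barrier of 56.5 kcal/mol in electronic energy above the minimum at the reactant end of the path at M06-2X/def2-TZVP//B3LYP-D3(BJ)/def2-SVP in the gas phase. What is the shift? Set against the starting value, in electronic energy in the gas phase, the change from B3LYP-D3(BJ)/def2-SVP to M06-2X/def2-TZVP//B3LYP-D3(BJ)/def2-SVP moves the barrier, counted from the minimum at the reactant end of the path, by 0.6 kcal/mol, which counts as about the same. For the two minima it gives a reaction energy of 44.2 kcal/mol in electronic energy between the minima at the two ends of the path at M06-2X/def2-TZVP//B3LYP-D3(BJ)/def2-SVP in the gas phase.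

One level is left, again as a single point. Here the calculation gives a barrier of 55.1 kcal/mol in electronic energy above the minimum at the reactant end of the path at ωB97M-V/def2-TZVP//B3LYP-D3(BJ)/def2-SVP in the gas phase, and for the two ends a reaction energy of 44.1 kcal/mol in electronic energy between the minima at the two ends of the path at ωB97M-V/def2-TZVP//B3LYP-D3(BJ)/def2-SVP in the gas phase. And the shift this time? As the calculation has it, in electronic energy in the gas phase, the change from B3LYP-D3(BJ)/def2-SVP to ωB97M-V/def2-TZVP//B3LYP-D3(BJ)/def2-SVP lowers the barrier, counted from the minimum at the reactant end of the path, by 2.0 kcal/mol.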